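Look at what sits on the reacting atoms in `CC(C)c1ccc(-[c:8]2[n:1][s:2][c:3](=O)[o:4]2)cc1>>CC(C)c1ccc([C:8]#[N+:1][S-:2])cc1.O=[C:3]=[O:4]`. C8 carries the aryl ring with its para isopropyl group, and C3 carries a carbonyl oxygen. C8, N1, S2, C3 and O4 make up a five-membered ring. The step drawn here, read from left to right, is a loss of carbon dioxide from a 1,3,4-oxathiazol-2-one to a nitrile sulfide. Which bonds must go? C8-O4 breaks and S2-C3 breaks in the same step, C3-O4 rises to a double bond, and C8-N1 rises to a triple bond.

What would you forecast from the structures alone? The forecaster reasoned that the new carbon-oxygen double bond at C3 should be the main driving force. The forecaster thought that the aryl ring should stabilize the nitrile sulfide through conjugation. It argued that opening the ring should cost real energy, and that the dipole should be a high-energy species with a weak nitrogen-sulfur bond. The forecaster concluded that the step should have the barrier of a cycloreversion that needs heating. It also expected carbon dioxide to roughly pay for the lost ring and the dipole, and it expected the products to end above the reactant in electronic energy.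

So how high is the barrier? First, the convention: the level is ωB97M-V/def2-TZVP//B3LYP-D3(BJ)/def2-SVP in the gas phase and the energies are given in electronic energy, unless something else is named; a barrier is counted from the reactant at its lowest located minimum. The calculation gives a barrier of 41.0 kcal/mol in electronic energy above the reactant at its lowest located minimum at ωB97M-V/def2-TZVP//B3LYP-D3(BJ)/def2-SVP in the gas phase. The blind forecast of 33.0 kcal/mol for the barrier in electronic energy above the reactant at its lowest located minimum at ωB97M-V/def2-TZVP//B3LYP-D3(BJ)/def2-SVP in the gas phase came out 8.0 kcal/mol too low.

Now walk through the kinds of energy, one at a time. Next on the ladder stands a barrier of 38.9 kcal/mol in electronic energy with zero-point energy above the reactant at its lowest located minimum at ωB97M-V/def2-TZVP//B3LYP-D3(BJ)/def2-SVP in the gas phase. Then you meet a barrier of 39.5 kcal/mol in enthalpy above the reactant at its lowest located minimum at ωB97M-V/def2-TZVP//B3LYP-D3(BJ)/def2-SVP in the gas phase.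

What about free energy? The free energy of activation is the gap in free energy between the saddle point and the starting reactant. The harmonic treatment gives a barrier of 37.5 kcal/mol in free energy (harmonic, 1 atm) above the reactant at its lowest located minimum at ωB97M-V/def2-TZVP//B3LYP-D3(BJ)/def2-SVP in the gas phase. Handling the low modes after Grimme, you get a barrier of 38.0 kcal/mol in free energy (low modes after Grimme, 1 atm) above the reactant at its lowest located minimum at ωB97M-V/def2-TZVP//B3LYP-D3(BJ)/def2-SVP in the gas phase. And the standard state? Moving to the other one gives a barrier of 37.5 kcal/mol in free energy (harmonic, 1 M) above the reactant at its lowest located minimum at ωB97M-V/def2-TZVP//B3LYP-D3(BJ)/def2-SVP in the gas phase. The Grimme treatment there gives a barrier of 38.0 kcal/mol in free energy (low modes after Grimme, 1 M) above the reactant at its lowest located minimum at ωB97M-V/def2-TZVP//B3LYP-D3(BJ)/def2-SVP in the gas phase.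

From where do you start the count? Each of these figures began at the reactant in its lowest minimum. The end of the path offers a starting point of its own. From there you have a barrier of 41.0 kcal/mol in electronic energy above the minimum at the reactant end of the path at ωB97M-V/def2-TZVP//B3LYP-D3(BJ)/def2-SVP in the gas phase.

And where does the step lead? The path ends with a reaction energy in electronic energy between the minima at the two ends of the path at ωB97M-V/def2-TZVP//B3LYP-D3(BJ)/def2-SVP in the gas phase that comes to 17.2 kcal/mol. You also find a reaction energy in electronic energy between the minima at the two ends of the path at B3LYP-D3(BJ)/def2-SVP in the gas phase that comes to 8.5 kcal/mol. Finally comes a reaction energy in electronic energy between the separate, relaxed molecules of the two sides at ωB97M-V/def2-TZVP//B3LYP-D3(BJ)/def2-SVP in the gas phase that comes to 21.7 kcal/mol. The blind forecast of 8.0 kcal/mol for the reaction energy in electronic energy between the separate, relaxed molecules of the two sides at ωB97M-V/def2-TZVP//B3LYP-D3(BJ)/def2-SVP in the gas phase came out 13.7 kcal/mol too low.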